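The bonds to be made and broken in `CC(C)Oc1ccc[n:4]c1.C[C:9](=[O:7])[O:8][OH:1]>>CC(C)Oc1ccc[n+:4]([O-:1])c1.C[C:9]([OH:7])=[O:8]` are four: N4-O1 and H1-O7 are new on the product side, and O1-H1 and O1-O8 are gone from it. As drawn, from left to right, this step is an oxidation of a pyridine at nitrogen to its N-oxide by a peracid. Each side of the step holds two separate molecules. The pyridine `CC(C)Oc1ccc[n:4]c1` is a six-membered ring of five carbons and one nitrogen, with an isopropoxy group joined through its oxygen to a ring carbon. The nitrogen is N4, bonded to two ring carbons and to nothing else, and it has no formal charge. One ring carbon lies between N4 and the carbon that bears the isopropoxy oxygen. The peracid `C[C:9](=[O:7])[O:8][OH:1]` is peracetic acid: a methyl group stands on the carbonyl carbon C9, which is double-bonded to O7 and single-bonded to O8. O8 is joined to O1 in the peroxide link, and O1 carries H1, the one hydrogen on oxygen in this molecule. O7 has no hydrogen on the reactant side. The products are the pyridine oxide `CC(C)Oc1ccc[n+:4]([O-:1])c1` and acetic acid `C[C:9](=[O:8])[OH:7]`. O1 passes from O8 to N4, and H1 passes from O1 to O7. In the pyridine oxide, O1 is bonded to N4 alone and bears a formal negative charge, while N4 has three neighbours and bears a formal positive charge. In acetic acid, C9-O7 drops to a single bond and O7 carries the former H1. O8-C9 rises to a double bond, and C9 is the sole neighbour of O8. Reaction energies are differences between the separate, relaxed molecules of the two sides; the geometries come from B3LYP-D3(BJ)/def2-SVP and stay the same at both levels; electronic energies in the gas phase are used throughout. At B3LYP-D3(BJ)/def2-SVP this step's reaction energy is -26.1 kcal/mol; at ωB97M-V/def2-TZVP it is -22.3 kcal/mol; that is a shift of +3.8 kcal/mol. Within the class, over 58 counted steps, the shift has a median of +4.1 kcal/mol, eight of ten from +3.8 kcal/mol to +5.0 kcal/mol; this step, one of those counted, lies at the lower end of that span. With a further step of this class in hand, the reaction energy at ωB97M-V/def2-TZVP is estimated as the one at B3LYP-D3(BJ)/def2-SVP plus 4.1 kcal/mol, with a margin of 0.9 kcal/mol, that span's farthest reach from its median; what the margin covers is the shift's spread among the counted steps, not the error of either level. Worked on this step, -26.1 kcal/mol plus 4.1 kcal/mol makes -22.0 kcal/mol, against -22.3 kcal/mol at ωB97M-V/def2-TZVP, a gap of 0.3 kcal/mol, inside the margin.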